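Note to self: start from the drawing, with which groups sit at the reacting atoms in `O=c1o[cH:4][cH:2][cH:7][cH:6]1.c1ccc([CH:9]=[CH2:8])nc1>>O=C1O[C@H:4]2[CH:2]=[CH:7][C@@H:6]1[C@H:9](c1ccccn1)[CH2:8]2`.

The step drawn here, read from left to right, is a Diels-Alder reaction of a 2-pyrone with an alkene.

The pyrone is a six-membered ring of five carbons and one oxygen, with a carbonyl group on the carbon beside that ring oxygen. C4 is bonded to the ring oxygen, C6 to the carbonyl carbon, and C2 and C7 lie between them; each of these four carries one hydrogen. The alkene is a vinyl group on a pyridine ring, attached at the ring carbon next to the nitrogen. C9 is the vinyl carbon bonded to that pyridine ring and carries one hydrogen; C8 is the methylene end.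

Two bonds form. The new bond C6-C9 joins the pyrone carbon bearing the carbonyl carbon to the alkene carbon bearing the pyridine ring, and the new bond C4-C8 joins the pyrone carbon bearing the ring oxygen to the methylene end. No bond breaks. C2-C4 drops to a single bond, C6-C7 drops to a single bond, C9-C8 drops to a single bond, and C7-C2 rises to a double bond.

The right-hand side is one molecule, a bridged bicyclic lactone. Its bridgeheads are C4 and C6, and three bridges of two atoms each run between them: C2 and C7, the ring oxygen with the carbonyl carbon, C8 and C9.

By reaction energy is meant the difference between the separate, relaxed molecules of the two sides; all energies are electronic energies in the gas phase; the geometries come from B3LYP-D3(BJ)/def2-SVP and stay the same at both levels.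

The reaction energy of this step is -24.3 kcal/mol at B3LYP-D3(BJ)/def2-SVP, -29.6 kcal/mol at ωB97M-V/def2-TZVP: the reaction energy shifts by -5.3 kcal/mol.

In this class, with 317 steps counted, the shift has a median of -5.2 kcal/mol, eight of ten from -6.4 kcal/mol to -4.2 kcal/mol; among those counted, this step lies inside that span.

For a further step in this class, its reaction energy at B3LYP-D3(BJ)/def2-SVP less 5.2 kcal/mol stands for the one at ωB97M-V/def2-TZVP; the margin is 1.2 kcal/mol, that span's farthest reach from its median; it is the shift's spread that the margin measures: how near either level comes to the true value is another matter.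

This step by the rule: -24.3 kcal/mol less 5.2 kcal/mol comes to -29.5 kcal/mol; the calculation at ωB97M-V/def2-TZVP has -29.6 kcal/mol, 0.1 kcal/mol away, inside the margin.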